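On seeing `C1CCC([C:10]([CH:7]=[C:8]=[O:3])=[O:2])C1.FC(F)(F)[CH:5]=[O:1]>>FC(F)(F)[C@H:5]1[O:2][C:10](C2CCCC2)=[CH:7][C:8](=[O:3])[O:1]1`, the forecaster thought of a four-atom chain meeting a two-atom partner. You can trace that chain yourself on the drawing: O2, C10, C7, C8. The step drawn here, read from left to right, is a [4+2] cycloaddition of an alpha-oxoketene with a carbonyl compound to a 1,3-dioxin-4-one. Partner A is `[O:3]=[C:8]=[CH:7][C:10](=[O:2])C1CCCC1`, which bears O2, O3, C7, C8 and C10, and partner B is `[O:1]=[CH:5]C(F)(F)F`, which bears O1 and C5.

Now look at what the drawing demands of you. O2-C5 forms and C8-O1 forms, and these two new bonds close the open chain into a ring. Count the ring in the product on the right and you reach six atoms. C10 carries the cyclopentyl ring, C5 carries the trifluoromethyl group, and C8 is the central carbon of the ketene, with O3 on it.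

What can you do with the structures alone? The forecaster reasoned that C8 should be strongly electrophilic. It reasoned that O1 should attack C8, and that C8-O1 should be well formed at the saddle point. The forecaster expected O2-C5 to be still long there. The forecaster reasoned that the trifluoromethyl group should make C5 very electrophilic and pull O2-C5 closer, but that it should also make O1 a poorer nucleophile. From these opposing effects the forecaster inferred a figure for the barrier above the complex. And where would the saddle point lie? The forecaster reasoned that two strong new sigma bonds should make the step clearly exothermic, so the saddle point should come early with the ring still open.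

Now to the calculation. Energies are given in free energy (low modes after Grimme, 1 atm) at ωB97M-V/def2-TZVP//B3LYP-D3(BJ)/def2-SVP in the gas phase, unless something else is named, and a barrier is counted from the complex of the two partners. How much does the whole step release? The calculation has a reaction energy of -21.1 kcal/mol in free energy (low modes after Grimme, 1 atm) between the minima at the two ends of the path at ωB97M-V/def2-TZVP//B3LYP-D3(BJ)/def2-SVP in the gas phase. And how high is the climb from the complex? The path has a barrier in free energy (low modes after Grimme, 1 atm) above the complex of the two partners at ωB97M-V/def2-TZVP//B3LYP-D3(BJ)/def2-SVP in the gas phase that comes to 10.9 kcal/mol. The blind forecast of 14.0 kcal/mol for the barrier in free energy (low modes after Grimme, 1 atm) above the complex of the two partners at ωB97M-V/def2-TZVP//B3LYP-D3(BJ)/def2-SVP in the gas phase was 3.1 kcal/mol too high.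

What lies between the two ends? The path runs in two stages through a single transition state, with no minimum between them.

Turn to the frontier orbitals. Partner A has the HOMO of partner A at -7.0 eV at B3LYP-D3(BJ)/def2-SVP and the LUMO of partner A at -1.6 eV at B3LYP-D3(BJ)/def2-SVP. Partner B shows the HOMO of partner B at -8.3 eV at B3LYP-D3(BJ)/def2-SVP and the LUMO of partner B at -2.2 eV at B3LYP-D3(BJ)/def2-SVP. Which pairing lies closer? The gap from the HOMO of partner A to the LUMO of partner B at B3LYP-D3(BJ)/def2-SVP, 4.8 eV, is smaller than the gap from the HOMO of partner B to the LUMO of partner A at B3LYP-D3(BJ)/def2-SVP, 6.7 eV.

Take the two new bonds at the saddle point. The optimised structure has O2-C5 measuring 1.98 Å at the transition state. The forecast of 2.35 Å for O2-C5 was 0.37 Å too long. Now the other new bond. You read C8-O1 measuring 2.12 Å there. The forecast of 1.95 Å for C8-O1 was 0.17 Å too short. Where do these bonds end up? The finished ring has O2-C5 measuring 1.41 Å at the product end of the path and C8-O1 measuring 1.40 Å.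

Back to the saddle point, this time with electrons in view. Bond orders are Wiberg bond orders in the IAO basis and charges are IAO charges, at B3LYP-D3(BJ)/def2-SVP. Start with the two oxygens that enter the ring. For the aldehyde oxygen the calculation pairs O1 with a charge of -0.35 e at the reactant end of the path with O1 with a charge of -0.43 e at the transition state. For the acyl oxygen you get O2 with a charge of -0.48 e at the reactant end of the path beside O2 with a charge of -0.42 e at the transition state.

Then the bonds of the chain. The saddle point has a C10-C7 bond order of 1.23, an O2-C10 bond order of 1.55 and a C7-C8 bond order of 1.45. Outside the chain you find a C5-O1 bond order of 1.64 and an O3-C8 bond order of 2.10.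

How far have the two new bonds come? They carry an O2-C5 bond order of 0.29 and a C8-O1 bond order of 0.18. O2-C5 stands at 29% of its change in bond order, and C8-O1 stands at 19% of its change in bond order. On average the two forming bonds stand at 24% of their change in bond order. The blind forecast that the transition state would be early holds: the saddle point is early.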